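`C[C:7](C[CH:3]=[C:8](C)C)=[C:6]=N`

Which bonds have to be made and which lost among C7, C6, C3 and C8 in `C[C:7](C[CH:3]=[C:8](C)C)=[C:6]=N>>[H]/N=[C:6]1/[C:7]2(C)C[CH:3]2[C:8]1(C)C`? The steps of one class all share one pattern of changing bonds between the same elements; in this step two carbon-carbon bonds form and two carbon-carbon double bonds become single bonds; the members are steps that start from one molecule, taken from a public data set and computed anew. In the steps of one class the same bonds change and the same ones share an atom; the members have at most 9 non-hydrogen atoms.

What is the reactant? It is one open-chain molecule, a ketenimine with an alkene in its tail. C7 carries a methyl group and a methylene group and is double-bonded to C6. C6 is double-bonded in turn to a nitrogen that bears one hydrogen. The methylene group links C7 to C3, which carries one hydrogen and is double-bonded to C8, and C8 carries two methyl groups.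

Which atoms become joined? C7-C3 forms between two atoms that the methylene group already links. C8-C6 forms between the ends of the two double bonds. C7-C6 drops to a single bond, and C8-C3 drops to a single bond.

What is new in the product? A three-membered ring of C7, C3 and the methylene carbon shares the C7-C3 bond with a four-membered ring of C7, C3, C8 and C6. C6 now bears the imine nitrogen outside the ring. C7 and C3 are the two bridgehead carbons, with the methyl group on C7 and the hydrogen on C3.

On geometries from B3LYP-D3(BJ)/def2-SVP throughout: electronic energies in the gas phase, with barriers from the minimum at the reactant end of the path.

34.3 kcal/mol at B3LYP-D3(BJ)/def2-SVP, 37.5 kcal/mol at ωB97M-V/def2-TZVP: this step's barrier moves by +3.2 kcal/mol between the two. For that change the class's median is +0.1 kcal/mol over 53 steps computed alike; eight of ten lie between -5.1 kcal/mol and +2.6 kcal/mol; this step lies over the upper end of that span. The class's median move is small, +0.1 kcal/mol, so it is the allowance that counts; what carries over to a next step computed alike is the barrier at B3LYP-D3(BJ)/def2-SVP plus the class's median, with an allowance of 5.2 kcal/mol, as an estimate of the barrier at ωB97M-V/def2-TZVP: of the steps counted, eight of ten or more bear that out. Taken as it is, this step's barrier at B3LYP-D3(BJ)/def2-SVP misses the one at ωB97M-V/def2-TZVP by 3.2 kcal/mol; with the median added the sum reads 34.4 kcal/mol and misses by 3.1 kcal/mol: within the allowance; the allowance is the greater distance from the median to an end of the span, so a step past the end nearer the median may still lie within it. The 53 steps counted include this step.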